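The bonds to be broken in `C[C:6]1(C)[N:4]=[N:3][C:2](CCC#N)(CCC#N)[S:1]1>>C[C:6](C)=[S+:1][C-:2](CCC#N)CCC#N.[N:4]#[N:3]` are C6-N4 and N3-C2. As drawn, from left to right, this step is a loss of dinitrogen from a 2,5-dihydro-1,3,4-thiadiazole to a reactive thiocarbonyl ylide, which goes on to a thiirane in the Barton-Kellogg olefination. The reactant, `C[C:6]1(C)[N:4]=[N:3][C:2](CCC#N)(CCC#N)[S:1]1`, is a five-membered ring of one sulfur atom, two nitrogen atoms and two carbon atoms. In this ring, N4 and N3 are joined by a double bond, and S1 links C2 to C6 through two single bonds. C6 carries two methyl groups. C2 carries two identical chains, each made of two methylene units and ending in a cyano group. Neither C6 nor C2 bears a hydrogen atom. The product side holds two separate molecules. One is dinitrogen, `[N:4]#[N:3]`, which consists of N4 and N3 alone, and in it N4-N3 rises to a triple bond. The other is the open-chain thiocarbonyl ylide `C[C:6](C)=[S+:1][C-:2](CCC#N)CCC#N`, in which C6, S1 and C2 form an unbranched three-atom link. C6-S1 rises to a double bond. S1 carries a formal positive charge and the adjacent C2 carries a formal negative charge, which leaves the ylide neutral overall. C6 and C2 each have four bonded neighbours in the reactant and three in the ylide. Every bond on the product side joins two atoms that are already bonded in the reactant, and no new connection between atoms appears. A reaction energy here is the product side's energy less the reactant side's, taken between the separate, relaxed molecules of the two sides; everything here is at B3LYP-D3(BJ)/def2-SVP in the gas phase, the geometries and harmonic frequencies too; in this class one molecule becomes two. The electronic reaction energy of this step, 16.1 kcal/mol, becomes 11.6 kcal/mol with zero-point energy: the correction amounts to -4.5 kcal/mol. The correction is a change in zero-point energy, the energy that every vibration keeps even at absolute zero: two molecules made from one have fewer vibrations together than the one had. Over 8,144 computed steps of every class in which one molecule becomes two (up to 24 non-hydrogen atoms), the correction has a median of -3.8 kcal/mol, and four in five lie between -5.0 kcal/mol and -2.4 kcal/mol; without a class to go by, the estimate is the electronic reaction energy less 3.8 kcal/mol, give or take 1.4 kcal/mol. The 31 steps counted for this class have their median correction at -4.5 kcal/mol, and four in five of the corrections lie between -5.0 kcal/mol and -4.2 kcal/mol; the step told here stands inside that range. On a further step of the class the estimate of the reaction energy with zero-point energy is its electronic reaction energy less 4.5 kcal/mol, give or take 0.5 kcal/mol, as far as that range reaches from the median; both margins are on the correction between the two kinds of energy, neither on the level's own error. On this step, by the count of molecules alone, 16.1 kcal/mol less 3.8 kcal/mol gives 12.3 kcal/mol, 0.7 kcal/mol from the computed 11.6 kcal/mol: inside the count's margin of 1.4 kcal/mol. With the class's median, 16.1 kcal/mol less 4.5 kcal/mol, the estimate for this step, 11.6 kcal/mol, meets the computed value to the tenth; on this step the class's rule is the closer of the two.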